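`CC(=O)O/[CH:6]=[CH:4]/[CH:7]=[CH2:2].C[C:5](c1ccccc1)=[S:1]>>CC(=O)O[C@H:6]1[CH:4]=[CH:7][CH2:2][C@:5](C)(c2ccccc2)[S:1]1`

`CO/[CH:6]=[CH:4]/[CH:7]=[CH2:2].C[C:5](c1ccccc1)=[S:1]>>CO[C@H:6]1[CH:4]=[CH:7][CH2:2][C@:5](C)(c2ccccc2)[S:1]1`

The two reactions drawn here belong to one class: read from left to right, each is a hetero-Diels-Alder reaction of a diene with a thiocarbonyl compound.

Both reactions use the same thiocarbonyl compound, in which C5 carries a methyl group and a phenyl group and is doubly bonded to S1. Both also use a diene chain of four carbons, C6, C4, C7 and C2, with C2 as its methylene end. In the acetoxy member and the methoxy member alike, two bonds form: C2-C5 joins the methylene end of the diene to the thiocarbonyl carbon, and C6-S1 joins the opposite end of the diene to sulfur. Every pair of atoms bonded in the reactants stays bonded in the product. C5-S1, C4-C6 and C2-C7 each drop to a single bond, and C7-C4 rises to a double bond. The reacting atoms S1, C5, C2, C7, C4 and C6 form a ring of six atoms in the transition state, which is exo in both members, with phenyl as the reference group. The one group that differs stands on C6, an atom that gains a bond to S1: the acetoxy member has an acetoxy group there, and the methoxy member has a methoxy group. Each group is attached to C6 through its oxygen. Each product is a six-membered ring of one sulfur and five carbon atoms, with a double bond between C4 and C7. In that ring, C5 bears the methyl and phenyl groups, and C6 bears the acetoxy or methoxy group.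

One set of geometries, from B3LYP-D3(BJ)/def2-SVP, serves both levels; electronic energy and the gas phase apply to every barrier here; no lower barrier is named where the two lie within 1.0 kcal/mol; for either member a barrier is the height above the separated molecules.

At B3LYP/def2-SVP, the acetoxy member has a barrier of 19.3 kcal/mol and the methoxy member one of 17.8 kcal/mol; between the two lies a gap of 1.5 kcal/mol, the methoxy member being the lower.

At B3LYP-D3(BJ)/def2-SVP one finds a barrier of 6.3 kcal/mol for the acetoxy member and of 6.0 kcal/mol for the methoxy member; with 0.3 kcal/mol between the two, the barriers are too close to call.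

The change from B3LYP/def2-SVP to B3LYP-D3(BJ)/def2-SVP moves the acetoxy member's barrier by -13.0 kcal/mol and the methoxy member's by -11.8 kcal/mol; taken as the methoxy member's barrier less the acetoxy member's, the gap is -1.5 kcal/mol at B3LYP/def2-SVP and -0.3 kcal/mol at B3LYP-D3(BJ)/def2-SVP, a move of 1.2 kcal/mol.

Over 80 counted pairs, made of 107 reactions of this class, 11.7 kcal/mol is the median size of a barrier's move and 0.5 kcal/mol that of a gap's; eight of ten gaps move by 1.2 kcal/mol or less; of the 46 pairs whose gap is called at B3LYP/def2-SVP, the order at B3LYP-D3(BJ)/def2-SVP is the same in 38, the reverse in 1 and too close to call in 7; this pair is one of those counted.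

If a further pair of this class is in question, the gap at B3LYP/def2-SVP carries over to B3LYP-D3(BJ)/def2-SVP as it is, within 1.2 kcal/mol in eight cases of ten; a single barrier is another matter: its median move, 11.7 kcal/mol, is at least twice the gap's, 0.5 kcal/mol; how true either level is lies outside these numbers.

Worked on this pair: a move of 1.2 kcal/mol, within the allowance of 1.2 kcal/mol; the pair's order, called at B3LYP/def2-SVP, comes too close to call at B3LYP-D3(BJ)/def2-SVP.

How often such an estimate holds was counted on some computed cases of the class; for further cases it may hold less often.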